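`CO[C@:8]12[CH:5]=[CH:10][C@H:4]([O:7][C:2]1=O)[CH:9]=[C:3]2c1cccs1>>CO[c:8]1[cH:5][cH:10][cH:4][cH:9][c:3]1-c1cccs1.O=[C:2]=[O:7]`

`CO[C@:8]12[CH:5]=[CH:10][C@H:4]([O:7][C:2]1=O)[CH:9]=[C:3]2C(F)(F)F>>CO[c:8]1[cH:5][cH:10][cH:4][cH:9][c:3]1C(F)(F)F.O=[C:2]=[O:7]`

As drawn, from left to right, either reaction is a retro-Diels-Alder loss of carbon dioxide from the bicyclic adduct of a 2-pyrone and an alkyne.

The single change between the two structures is the group on C3: a 2-thienyl ring in the 2-thienyl member, a trifluoromethyl group in the trifluoromethyl member. Everything else in the two reactants is drawn alike. Each reactant is a bridged bicyclic lactone with C8 and C4 as its bridgeheads. Three bridges join these two atoms: C5 and C10, carrying a carbon-carbon double bond; C3 and C9, carrying a second one; and the lactone unit, in which C2 is the carbonyl carbon, attached to C8, and O7 is the ring oxygen, attached to C4. C8 also carries a methoxy group. In both reactions two bonds break, C8-C2 and C4-O7, and none is drawn as forming. The bridge of C2 and O7 leaves as carbon dioxide, in which O7-C2 rises to a double bond. The carbons C8, C5, C10, C4, C9 and C3 make up the benzene ring of the organic product. The changed group is attached to C3, an atom of neither breaking bond. C3 stands directly next to C8, where C8-C2 breaks, and C9 lies between C3 and C4. In the organic product of each member, the changed group and the methoxy group stand on adjacent ring carbons.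

No lower barrier is named where the two lie within 1.0 kcal/mol; all barriers here come from one level, B3LYP-D3(BJ)/def2-SVP, in the gas phase; a barrier means, for both members, the height above the reactant at its lowest located minimum; the geometries come from B3LYP-D3(BJ)/def2-SVP for both kinds of energy, the harmonic frequencies from the same level; to get the zero-point-corrected energy, the harmonic vibrations' zero-point energy is added to the electronic energy.

In electronic energy one finds a barrier of 11.9 kcal/mol for the 2-thienyl member and of 12.8 kcal/mol for the trifluoromethyl member; with 0.9 kcal/mol between the two, the barriers are too close to call.

In the zero-point-corrected energy the calculation gives 10.2 kcal/mol for the 2-thienyl member and 11.4 kcal/mol for the trifluoromethyl member: the 2-thienyl member has the lower barrier, by 1.2 kcal/mol.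

Going from electronic energy to the zero-point-corrected energy, the barrier of the 2-thienyl member moves by -1.7 kcal/mol, that of the trifluoromethyl member by -1.4 kcal/mol; taken as the trifluoromethyl member's barrier less the 2-thienyl member's, the gap is +0.9 kcal/mol in electronic energy and +1.2 kcal/mol in the zero-point-corrected energy, a move of 0.3 kcal/mol.

Across 329 counted pairs of 247 reactions in this class, the sizes of the moves have these medians: 1.7 kcal/mol for a barrier, 0.1 kcal/mol for a gap; for eight of ten gaps the move is 0.2 kcal/mol or less; of the 129 pairs with a called gap in electronic energy the order is the same in the zero-point-corrected energy for 123, the other way round for none and too close to call for 6; this pair is among those counted.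

For a further pair of this class, the gap in electronic energy carries over to the zero-point-corrected energy as it is, within 0.2 kcal/mol in eight cases of ten; a single barrier is another matter: its median move, 1.7 kcal/mol, is at least twice the gap's, 0.1 kcal/mol; these numbers leave aside how near the harmonic treatment comes to the truth.

The gap of this pair moves by 0.3 kcal/mol, which lies beyond the 0.2 kcal/mol that covers eight cases of ten; too close to call in electronic energy, the pair's order is called in the zero-point-corrected energy: the 2-thienyl member has the lower barrier.

How often such an estimate holds was counted on some computed cases of the class; for further cases it may hold less often.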